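Which bonds have to be made and broken here? Look at the reaction as drawn: `CCC(=O)[N:7]=[S@@:6](C)[CH2:3][CH:4]=[C:5](C)C>>CCC(=O)[N:7]([S:6]C)[C:5](C)(C)[CH:4]=[CH2:3]`. C5-N7 has to form, and C3-S6 has to break. As drawn, from left to right, this step is a [2,3] rearrangement of an allyl sulfilimine to an N-allyl sulfenamide. What sits at the reacting atoms in the reactant? N7 carries a propanoyl group and is double-bonded to S6. S6, a stereocentre as drawn, bears a methyl group and the three-carbon chain. That chain starts at C3, a methylene carbon, and runs to C4, which carries one hydrogen. C4 is double-bonded to C5, and C5 carries two methyl groups. And what is new in the product? C4-C3 rises to a double bond, which makes C3 a terminal methylene carbon, and C5-C4 drops to a single bond. C5 is now a quaternary carbon, bearing its two methyl groups, C4 and N7. N7 is singly bonded to S6 and bears three groups: the propanoyl group, S6 and C5. S6 now holds just its methyl group and N7. Both barriers are electronic energies in the gas phase, counted from the reactant at its lowest located minimum, on geometries from B3LYP-D3(BJ)/def2-SVP. Between B3LYP-D3(BJ)/def2-SVP and ωB97M-V/def2-TZVP this step's barrier moves by +10.2 kcal/mol: from 15.7 kcal/mol to 25.9 kcal/mol. Its class, 70 steps computed alike, has a median of +10.6 kcal/mol for that change, with eight of ten from +9.0 kcal/mol to +12.0 kcal/mol: this step lies inside that span. For a next step computed alike expect the barrier at ωB97M-V/def2-TZVP within 1.6 kcal/mol of its barrier at B3LYP-D3(BJ)/def2-SVP plus the class's median: for eight of ten or more of the counted steps the allowance was enough. By themselves this step's two barriers differ by 10.2 kcal/mol; once the median is added the distance is 0.4 kcal/mol (the sum: 26.3 kcal/mol): within the allowance. The 70 steps counted include this step.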